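How high is the barrier in `C[Si](C)(C)[C:9]1=[CH:4][CH2:1][C:6]1=O>>C[Si](C)(C)[C:9]([CH:4]=[CH2:1])=[C:6]=O`, and what does its transition state look like?

The forecaster thought of one reorganisation of four electrons in a small ring, with nothing else made or broken. Let me walk you through that reasoning before any number appears, and keep the drawing beside you as we go.

Read the left-hand structure with me. C9, C4, C1 and C6 make up a four-membered ring. C9 carries the trimethylsilyl group and is double-bonded to C4. C1 is the methylene carbon, and C6 is the carbonyl carbon, joined to both C1 and C9. On the right-hand side the ring is gone: C6-C1 breaks, C6-C9 rises to a double bond, C4-C1 rises to a double bond, and C9-C4 drops to a single bond. The silyl group stays on C9, which now stands between the vinyl end and the ketene carbon.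

Now take the silyl group. The forecaster reasoned that silicon on C9 should stabilise the ketene. It reasoned that silicon should also release electrons along its bonds. The transition state was expected to have partial ketene character at C6, so the silyl group should ease the climb a little. The forecaster judged that a group placed away from C1 would exert no strong push or brake on the breaking bond. It assumed a barrier for the ring without silicon and expected the silyl group to take a small step off that figure.

Next comes the shape of the saddle point. The forecaster pictured the breaking bond stretched well past a normal single bond but still far from severed. It assumed that the two ends of the reaction would lie close in energy. It concluded that the transition state should be central between closed ring and open ketene.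

Now let us turn to the calculation and take one item at a time.

As drawn, from left to right, this step is an electrocyclic ring opening of a cyclobutenone to a vinylketene.

The path runs in one stage.

Start with the bond that gives way. Along the path, the calculation starts from a C6-C1 distance of 1.57 Å at the reactant end of the path and arrives at a C6-C1 distance of 2.07 Å at the transition state. The forecast of 2.10 Å for C6-C1 is 0.03 Å longer than the calculated value and counts as a hit.

Let us leave distances now and look at the electrons, and for that we need one convention. Bond orders are Wiberg bond orders in the IAO basis and charges are IAO charges, at B3LYP-D3(BJ)/def2-SVP. The bond that breaks stands at a C6-C1 bond order of 0.46 at the transition state, and beside it comes a C6-C9 bond order of 1.30. The vinyl end of the molecule shows a C4-C1 bond order of 1.34 next to a C9-C4 bond order of 1.43. C6-C1 stands at 54% of its change in bond order. The blind forecast that the transition state would be central holds: this is a central transition state.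

The two atoms of the breaking bond can also be read one at a time. The carbonyl carbon goes from a charge of 0.39 e on C6 at the reactant end of the path to a charge of 0.40 e on C6 at the transition state. The methylene carbon goes from a charge of -0.31 e on C1 at the reactant end of the path to a charge of -0.38 e on C1 at the transition state.

Now we come to energies, and here too a convention goes first. Unless something else is named, an energy here is an enthalpy at M06-2X/def2-TZVP on geometries from B3LYP-D3(BJ)/def2-SVP in the gas phase, and a barrier is counted from the reactant at its lowest located minimum. For the whole step, the calculation reports a reaction energy in enthalpy between the separate, relaxed molecules of the two sides at M06-2X/def2-TZVP//B3LYP-D3(BJ)/def2-SVP in the gas phase that comes to -10.9 kcal/mol. At this level, the ring opening is more exothermic than the forecaster assumed when it put the two ends close in energy.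

What does a surrounding medium do to the climb? The calculation tries two media, each treated in two ways. Here is the first medium. Going from the gas phase to a conductor-like polarizable continuum model of toluene at B3LYP-D3(BJ)/def2-SVP, in electronic energy, moves the barrier, counted from the reactant at its lowest located minimum, by 0.6 kcal/mol, which counts as about the same. Going from the gas phase to the SMD (solvation model based on density) continuum model of toluene at B3LYP-D3(BJ)/def2-SVP, in electronic energy, raises the barrier, counted from the reactant at its lowest located minimum, by 1.4 kcal/mol. Here is the second medium. Going from the gas phase to a conductor-like polarizable continuum model of acetonitrile at B3LYP-D3(BJ)/def2-SVP, in electronic energy, raises the barrier, counted from the reactant at its lowest located minimum, by 1.1 kcal/mol. Going from the gas phase to the SMD (solvation model based on density) continuum model of acetonitrile at B3LYP-D3(BJ)/def2-SVP, in electronic energy, raises the barrier, counted from the reactant at its lowest located minimum, by 1.7 kcal/mol.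

That leaves the height of the climb itself, the first thing you asked about. With the saddle point and the minima on both sides kept as optimised at B3LYP-D3(BJ)/def2-SVP, the barrier in enthalpy above the reactant at its lowest located minimum in the gas phase comes to 22.6 kcal/mol at B3LYP-D3(BJ)/def2-SVP, 23.6 kcal/mol at B3LYP/6-31G(d), 24.6 kcal/mol at M06-2X/6-311+G(d,p), 26.1 kcal/mol at ωB97X-D/6-311+G(d,p) and 24.2 kcal/mol at M06-2X/def2-TZVP. The blind forecast of 26.0 kcal/mol for the barrier in enthalpy above the reactant at its lowest located minimum at M06-2X/def2-TZVP//B3LYP-D3(BJ)/def2-SVP in the gas phase lies 1.8 kcal/mol over the calculated value and counts as a hit.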